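Bonds to make and bonds to break, by their atom labels: `C[CH:2]=[O:5].CC[CH2:1][NH2:7]>>[H]/[N:7]=[CH:1]/CC.C[CH2:2][OH:5]`. Sorted by what happens to the bonds, this step stands with steps that start from two molecules, from a public data set, recomputed alike, in which likewise a carbon-hydrogen bond forms, a hydrogen-oxygen bond forms, a carbon-hydrogen bond breaks, a hydrogen-nitrogen bond breaks, a carbon-nitrogen single bond becomes a double bond and a carbon-oxygen double bond becomes a single bond. Of a structure only the changing bonds, and which of them have an atom in common, decide on membership; 9 non-hydrogen atoms is the largest member's size. The hydrogen acceptor on the left is acetaldehyde, `C[CH:2]=[O:5]`. Its carbonyl carbon C2 bears a methyl group and one hydrogen and is double-bonded to O5. The hydrogen source is propylamine, `CC[CH2:1][NH2:7]`. Its carbon C1, the one joined to nitrogen, bears an ethyl group and two hydrogens, one of them H1, while N7 bears two hydrogens, one of them H7. Two hydrogens change partners. H1 moves from C1 to C2: the H1-C1 bond breaks and the C2-H1 bond forms. H7 moves from N7 to O5: the H7-N7 bond breaks and the O5-H7 bond forms. The C1-N7 bond rises to a double bond, and the C2-O5 bond drops to a single bond. At the saddle point the reacting atoms C1, N7, H7, O5, C2 and H1 form a ring of six atoms. New on the right are the imine `[H]/[N:7]=[CH:1]/CC`, whose C1 bears the ethyl group and one hydrogen and whose N7 bears one hydrogen, and ethanol, `C[CH2:2][OH:5]`, whose C2 bears two hydrogens and whose O5 bears one. Gas phase, electronic energies, barriers from the separated molecules; the geometries come from B3LYP-D3(BJ)/def2-SVP. Between B3LYP/def2-SVP and B3LYP-D3(BJ)/def2-SVP this step's barrier moves by -5.2 kcal/mol: from 29.9 kcal/mol to 24.7 kcal/mol. Over 47 steps of the class, computed alike, that change has a median of -4.5 kcal/mol; its middle eight tenths run from -6.1 kcal/mol to -3.6 kcal/mol: this step lies inside that span. The barrier at B3LYP-D3(BJ)/def2-SVP of a next step computed alike is estimated by its barrier at B3LYP/def2-SVP with the class's median added, give or take 1.6 kcal/mol: it held in eight of ten or more of these steps. Taken as it is, this step's barrier at B3LYP/def2-SVP misses the one at B3LYP-D3(BJ)/def2-SVP by 5.2 kcal/mol; the sum with the median, 25.4 kcal/mol, is 0.7 kcal/mol off, within the allowance. This step belongs to the 47 steps counted.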